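In `[CH2:2]=[S+:7][O-:6]` the sulfur atom S7 stands between the two ends of a three-atom chain: the methylene carbon C2, joined to S7 by a double bond as drawn, and the oxygen O6, joined to S7 by a single bond. The formal positive charge stands on S7 and the formal negative charge on O6. C2 bears two hydrogens and nothing else. The partner `C[C:9]#[C:4]C(F)(F)F` is an alkyne with two different ends: C9 bears a methyl group and C4 bears a trifluoromethyl group. Both ends of the chain must bond to the alkyne, and the alkyne carbons are distinct, so two ring closures are open.

On path 1, C2-C9 and O6-C4 form, giving `C[C:9]1=[C:4](C(F)(F)F)[O:6][S:7][CH2:2]1`. On path 2, C2-C4 and O6-C9 form, giving `C[C:9]1=[C:4](C(F)(F)F)[CH2:2][S:7][O:6]1`. Each product has a ring of five atoms: C2, S7, O6 and the two alkyne carbons. In both paths C2-S7 drops to a single bond and C9-C4 drops to a double bond. The trifluoromethyl group ends up on the ring carbon bonded to O6 in path 1 and on the ring carbon bonded to C2 in path 2.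

From the structures one would expect the choice to rest on the character of the two ends of each partner. The forecaster reasoned that C2 would be the nucleophilic end of the chain (probably a mistake, as that end is usually taken to be the oxygen) and that O6 would be the harder end, suited to closing onto a partly positive carbon. The forecaster reasoned that the trifluoromethyl group would pull density toward itself and, probably mistakenly, that C4 would be the electron-poor carbon of the alkyne; such a group usually makes the far carbon, here C9, the electron-poor one. It argued that negative charge on C4 would be well stabilized and that a nucleophile should attack C9. From these premises the forecaster reasoned that path 1 would line up the polarization of both partners and that path 2 would invert that pairing. It thought that in path 2 the oxygen would have to bond to a carbon made electron-rich by the methyl group, probably a mistaken view of C9, since a methyl group shifts π density toward the far carbon, here C4. The forecaster expected that path 1 would have the lower barrier by a clear margin.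

Energies are given in electronic energy at ωB97M-V/def2-TZVP//B3LYP-D3(BJ)/def2-SVP in the gas phase, unless something else is named, and a barrier is counted from the separated molecules. The blind forecast that path 1 would have the lower barrier does not hold: the barrier in electronic energy above the separated molecules at ωB97M-V/def2-TZVP//B3LYP-D3(BJ)/def2-SVP in the gas phase on path 2, 17.6 kcal/mol, is lower than that on path 1, 23.1 kcal/mol. On the size of the gap, the blind forecast of 2.0 kcal/mol for the gap by which path 1 would lie below the other, both barriers taken in electronic energy above the separated molecules at ωB97M-V/def2-TZVP//B3LYP-D3(BJ)/def2-SVP in the gas phase, came out 7.5 kcal/mol too large.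

The two transition states come next. Charges are IAO charges and bond orders are Wiberg bond orders in the IAO basis, at B3LYP-D3(BJ)/def2-SVP. At both, the reacting atoms form a ring of five atoms. In the calculation, the structure on path 1 has C2-C9 at 2.25 Å and O6-C4 at 2.14 Å at the transition state of path 1. Path 2 has C2-C4 at 2.17 Å and O6-C9 at 2.27 Å at the transition state of path 2. The transition state is early in both paths.

Computed side by side, the barrier in electronic energy above the separated molecules at ωB97M-V/def2-TZVP//B3LYP-D3(BJ)/def2-SVP in the gas phase of path 2 lies 5.5 kcal/mol below that of path 1. Path 2 is favoured over path 1, of the paths computed. Turning to the two products, the reaction energy in electronic energy between the separate, relaxed molecules of the two sides at ωB97M-V/def2-TZVP//B3LYP-D3(BJ)/def2-SVP in the gas phase on path 2, -57.7 kcal/mol, is lower than that on path 1, -50.5 kcal/mol. The structures themselves were optimised with a second method, and there the barrier in electronic energy above the separated molecules at B3LYP-D3(BJ)/def2-SVP in the gas phase on path 1, 13.4 kcal/mol, is higher than that on path 2, 7.9 kcal/mol.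

The charges at the two transition states remain. At the methylene carbon, the charge on C2 at the transition state of path 1, -0.45 e, and that at the transition state of path 2, -0.44 e, are about the same. On the alkyne carbons, path 1 has -0.02 e on C9 at the transition state of path 1 and -0.05 e on C4. Path 2 has 0.10 e on C9 at the transition state of path 2 and -0.16 e on C4. At the oxygen, the charge on O6 at the transition state of path 1, -0.68 e, is more positive than that at the transition state of path 2, -0.72 e.

Does the charge on O6 at the transition state go along with the barrier?

In this pair the lower barrier in electronic energy above the separated molecules at ωB97M-V/def2-TZVP//B3LYP-D3(BJ)/def2-SVP in the gas phase goes with the more negative charge on O6 at the transition state.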